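Which bonds have to be made and broken in `C/[N:2]=[C:9](\c1cccnc1)[O:1][C:8](C)=O>>C[N:2]([C:9](c1cccnc1)=[O:1])[C:8](C)=O`, and what stands on each side?

N2-C8 is the bond to be made, and O1-C8 is the bond to be broken. The step drawn here, read from left to right, is a Mumm rearrangement.

Take the left side. The reactant is a neutral, open-chain isoimide, and its acetyl group, with C8 as the carbonyl carbon, is attached to O1. Now the right side. The product is a neutral imide, and the same acetyl group is attached to N2. Each side is a single molecule, and both hold the same atoms.

Two further bonds change in the drawing. C9-O1 rises to a double bond, and C9-N2 drops to a single bond. The reactant has one carbonyl group, at C8, and the product has two, at C8 and C9. O1 ends up bonded to C9 alone, as a carbonyl oxygen, while N2 ends up bonded to both carbonyl carbons.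

The reacting atoms carry these groups as drawn: N2 bears a methyl group, C8 bears a methyl group and its carbonyl oxygen, and C9 bears a pyridine ring, attached at the ring carbon next but one to the ring nitrogen.

For both reaction energies the reactant side's energy is taken off the product side's: a difference between the reactant and the product, each at its lowest located minimum; throughout this class one molecule becomes another; geometries, harmonic frequencies and energies are all computed at B3LYP-D3(BJ)/def2-SVP in the gas phase. This step's reaction energy: -18.8 kcal/mol in electronic energy, -17.7 kcal/mol with zero-point energy; the correction is +1.1 kcal/mol. Every vibration keeps some energy even at absolute zero, its zero-point energy; no molecule is gained or lost here, so the correction reflects stiffer or softer vibrations, not more or fewer of them. Over all 14,077 computed steps in which one molecule becomes another, whatever their class, none larger than 26 non-hydrogen atoms, the correction has a median of 0.0 kcal/mol, and four in five lie between -0.9 kcal/mol and +1.8 kcal/mol; for a step whose class is not counted, that gives: the electronic reaction energy as it stands, margin 1.8 kcal/mol. The 147 steps counted for this class have their median correction at +0.9 kcal/mol, and four in five of the corrections lie between +0.4 kcal/mol and +1.1 kcal/mol; the step told here stands at the upper end of that range. To estimate the reaction energy with zero-point energy of a further step of this class, add 0.9 kcal/mol to its electronic reaction energy and allow 0.5 kcal/mol, that range's farthest reach from its median; neither margin says how accurate a reaction energy is at this level: each measures the spread of the correction. Worked on this step, the rule by the count of molecules keeps -18.8 kcal/mol; computed: -17.7 kcal/mol; 1.1 kcal/mol apart, inside the count's margin of 1.8 kcal/mol. The class's rule, worked likewise: -18.8 kcal/mol plus 0.9 kcal/mol gives -17.9 kcal/mol, 0.2 kcal/mol from the computed -17.7 kcal/mol, inside the class's margin of 0.5 kcal/mol; on this step the class's rule is the closer of the two.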